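Start with the drawing, and look at which groups sit on the reacting atoms: `CC(=O)OC[C@@H:5](C)[C:3](=O)[N:7]=[N+:9]=[N-:6]>>CC(=O)OC[C@@H:5](C)[N:7]=[C:3]=O.[N:9]#[N:6]`. As drawn, from left to right, this step is a Curtius rearrangement.

What do you have on the left? One molecule, the acyl azide `CC(=O)OC[C@@H:5](C)[C:3](=O)[N:7]=[N+:9]=[N-:6]`. Its carbonyl carbon C3 is bonded to the stereocentre C5 on one side and to N7 on the other. N7 opens the azide chain N7, N9, N6, which carries a positive formal charge on N9 and a negative one on N6. At C5 you find a methyl group and a side arm that ends in an acetate ester, and C5 is also the atom that exchanges one partner for another.

What do you have on the right? Two molecules: the isocyanate `CC(=O)OC[C@@H](C)N=C=O` and dinitrogen, `N#N`.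

Which bond is new? C5-N7 forms, and the nitrogen now stands on the stereocentre. The drawing gives C5 the same sense on both sides, with N7 in the position that C3 held. Which bonds are gone? C5-C3 breaks, and N7-N9 breaks, leaving N9 and N6 as a separate molecule. What of the bonds that remain? C3-N7 rises to a double bond. N9-N6, drawn double in the azide, is drawn triple in dinitrogen.

Each reaction energy is the difference between the separate, relaxed molecules of the two sides: what the product side has, less what the reactant side has; the class is one in which one molecule becomes two; energies, geometries and harmonic frequencies alike come from B3LYP-D3(BJ)/def2-SVP, gas phase; each species counts as an ideal gas at 1 atm, 298.15 K. This step has an electronic reaction energy of -45.9 kcal/mol; in free energy it stands at -58.0 kcal/mol: a correction of -12.1 kcal/mol. By itself the entropy term is -10.5 kcal/mol: each of the two products has translation and rotation of its own, where the one reactant had a single share; the rest of the correction, -1.6 kcal/mol, is zero-point energy and thermal enthalpy. Over 8,144 computed steps of every class in which one molecule becomes two (up to 24 non-hydrogen atoms), the corrections have their median at -15.1 kcal/mol; -17.1 kcal/mol to -13.3 kcal/mol holds four in five; without a class to go by, the estimate is the electronic reaction energy less 15.1 kcal/mol, give or take 2.0 kcal/mol. The margin is too narrow for some kinds of splitting, though, which take off about 18 kcal/mol. In this class by itself 224 steps are counted: a median correction of -12.7 kcal/mol, with four in five from -13.3 kcal/mol to -12.0 kcal/mol; the step told here stands inside that range. On a further step of the class the estimate of the reaction energy in free energy is its electronic reaction energy less 12.7 kcal/mol, give or take 0.7 kcal/mol (how far that range reaches from its median); both margins are on the correction between the two kinds of energy, neither on the level's own error. On this step the coarser rule gives -61.0 kcal/mol against -58.0 kcal/mol computed: 3.0 kcal/mol apart, outside the coarser rule's margin of 2.0 kcal/mol. Worked with the class's median, -45.9 kcal/mol less 12.7 kcal/mol comes to -58.6 kcal/mol, 0.6 kcal/mol from the computed -58.0 kcal/mol, inside the class's margin of 0.7 kcal/mol; on this step the class's rule is the closer of the two. On the same geometries the more reliable ωB97M-V/def2-TZVP gives this step an electronic reaction energy of -54.9 kcal/mol.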